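In `C[c:10]1[n:11][n:8][cH:9][n:6][n:7]1`, C10 bears a methyl group and C9 bears a hydrogen; these two carbons stand opposite each other in a six-membered ring that also holds four nitrogen atoms, with N11 and N8 on one path between them and N7 and N6 on the other. In the partner `C[C:5]#[C:1]C=O`, C5 bears a methyl group, C1 bears a formyl group, and C5-C1 is a triple bond. The product is `C[C@@:10]12[N:11]=[N:8][C@@H:9]([N:6]=[N:7]1)[C:1](C=O)=[C:5]2C`. The step drawn here, read from left to right, is a Diels-Alder reaction of an azine with an alkyne.

Two bonds form: C10-C5 and C9-C1. No pair of atoms bonded on the left is separated on the right; what is lost is bond multiplicity. C5-C1 drops to a double bond. C10-N7, C10-N11, N6-C9 and N8-C9 drop to single bonds, while N11-N8 and N7-N6 rise to double bonds. The product is bicyclic, with C10 and C9 as its bridgeheads, joined by three bridges: N11 and N8, N7 and N6, C5 and C1. Any two of these bridges, with the bridgeheads, make up a six-membered ring. C10 has four single bonds, to its methyl carbon, N7, N11 and C5, and C9 has four, to its hydrogen, N6, N8 and C1; both are stereocentres as drawn.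

The two levels differ in how the energy is computed, not in the structures: the geometries are those of B3LYP-D3(BJ)/def2-SVP; the energies are electronic, in the gas phase; a reaction energy is the difference between the separate, relaxed molecules of the two sides. This step's reaction energy is -33.3 kcal/mol at B3LYP/def2-SVP and -43.1 kcal/mol at B3LYP-D3(BJ)/def2-SVP, a shift of -9.8 kcal/mol. In this class, with 182 steps counted, the median shift is -8.8 kcal/mol, with eight of ten between -11.0 kcal/mol and -6.9 kcal/mol; this step is among those counted and lies inside that span. As to a further step of the class, the reaction energy at B3LYP-D3(BJ)/def2-SVP is estimated as the one at B3LYP/def2-SVP less 8.8 kcal/mol, usually to within 2.2 kcal/mol, as far as that span reaches from the median; the margin tells how well the one level can stand in for the other in this class, not how accurate either is. This step by the rule: -33.3 kcal/mol less 8.8 kcal/mol comes to -42.1 kcal/mol; at B3LYP-D3(BJ)/def2-SVP the calculation gives -43.1 kcal/mol, 1.0 kcal/mol away, inside the margin; taken over unchanged, the value at B3LYP/def2-SVP would lie 9.8 kcal/mol from the one at B3LYP-D3(BJ)/def2-SVP.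

How often such an estimate holds was counted on some computed cases of the class; for further cases it may hold less often.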